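In the reaction as drawn, `[BH3-:7][NH3+:6].N#CC/[N:2]=[CH:4]/c1ccccc1>>[BH2:7][NH2:6].N#CC[NH:2][CH2:4]c1ccccc1`, a phenyl ring and one hydrogen sit on the imine carbon C4, and a methylene group carrying the cyano group sits on the imine nitrogen N2. The step drawn here, read from left to right, is a transfer of two hydrogens from an amine borane to an imine. The imine is `N#CC/[N:2]=[CH:4]/c1ccccc1`: C4 and N2 are joined by a double bond, and N2 bears no hydrogen. The amine borane is `[BH3-:7][NH3+:6]`: boron B7 and nitrogen N6 are joined by a single bond, each of the two atoms bears three hydrogens, and the formal charges are negative on B7 and positive on N6. Of those six hydrogens, two travel: H7 on B7 and H6 on N6. The B7-H7 bond breaks and the new H7-C4 bond forms, so the hydrogen from boron ends on the imine carbon. The H6-N6 bond breaks and the new H6-N2 bond forms, so the hydrogen from N6 ends on the imine nitrogen. The C4-N2 bond drops to a single bond. The phenyl ring, the methylene group and the cyano group keep every bond they have as drawn. The right-hand side holds two molecules. `N#CC[NH:2][CH2:4]c1ccccc1` is a secondary amine in which C4 bears two hydrogens, the former H7 among them, and N2 bears the former H6. `[BH2:7][NH2:6]` keeps two hydrogens on B7 and two on N6, both atoms are drawn neutral, and a single bond is drawn between them on both sides of the arrow.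

Electronic energies in the gas phase, barriers from the separated molecules; both levels on geometries from B3LYP-D3(BJ)/def2-SVP. Between B3LYP/def2-SVP and B3LYP-D3(BJ)/def2-SVP this step's barrier moves by -8.2 kcal/mol: from 12.6 kcal/mol to 4.4 kcal/mol. Over 52 steps of the class, computed alike, that change has a median of -7.4 kcal/mol; its middle eight tenths run from -8.0 kcal/mol to -6.5 kcal/mol: this step lies under the lower end of that span. A next step of this class computed alike: its barrier at B3LYP/def2-SVP plus the class's median, give or take 0.9 kcal/mol, is what to expect at B3LYP-D3(BJ)/def2-SVP: it held in eight of ten or more of these steps. For this step too the sum came within the allowance: 5.2 kcal/mol, 0.8 kcal/mol from its barrier at B3LYP-D3(BJ)/def2-SVP; that allowance is the span's longer side: a step can lie beyond the nearer end of the span and within the allowance; taken as it is, the barrier at B3LYP/def2-SVP misses that at B3LYP-D3(BJ)/def2-SVP by 8.2 kcal/mol; this step is one of the 52 steps counted. On the same geometries the more reliable ωB97M-V/def2-TZVP gives this step a barrier of 11.4 kcal/mol.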